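`CCC/[C:5](C)=[S+:8]/[O-:4].FC(F)(F)[C:2]#[CH:6]>>CCC[C@@:5]1(C)[S:8][O:4][CH:6]=[C:2]1C(F)(F)F`

`CCC/[C:5](C)=[S+:8]/[O-:4].C[C:2]#[CH:6]>>CCC[C@@:5]1(C)[S:8][O:4][CH:6]=[C:2]1C`

The pair shown is made of two reactions of a single class: from left to right as drawn, a 1,3-dipolar cycloaddition of a sulfine (a thiocarbonyl oxide) to an alkyne each time.

Same in both, the trifluoromethyl member and the methyl member alike: the sulfine on the left-hand side, with C5 double-bonded to S8, S8 bonded to O4, a formal plus on S8 and a formal minus on O4. C5 carries a propyl group and a methyl group. Its partner on the left is a terminal alkyne, C2 triple-bonded to C6, with the hydrogen on C6. The right-hand side of each reaction is one molecule, a five-membered ring running C5, S8, O4, C6, C2 and back to C5. Two bonds form, C5-C2 and O4-C6. No pair of atoms loses its connection altogether. C5-S8 drops to a single bond and C2-C6 drops to a double bond. The formal charges on S8 and O4 are gone. The one group that is changed: a trifluoromethyl group in the trifluoromethyl member, a methyl group in the methyl member. It stands directly on C2, an atom whose bonds change, on both sides: on the left on the alkyne carbon that lacks the hydrogen, on the right on the ring carbon bonded to C5 and double-bonded to C6.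

What is compared throughout is the electronic reaction energy at B3LYP-D3(BJ)/def2-SVP; structures are not part of the comparison: reactants and products are the gas-phase ones in both media; both reaction energies are defined alike: the difference between the separate, relaxed molecules of the two sides, with the left-hand side subtracted; reaction energies are ranked with their signs, the more negative being the lower, and not ranked at 1.0 kcal/mol or less apart.

Taken in the gas phase, the reaction energy is -68.8 kcal/mol in the trifluoromethyl member's case and -57.0 kcal/mol in the methyl member's; the two differ by 11.8 kcal/mol, with the trifluoromethyl member the lower.

In a conductor-like polarizable continuum model of toluene the trifluoromethyl member shows a reaction energy of -66.1 kcal/mol, the methyl member one of -54.2 kcal/mol: a difference of 11.9 kcal/mol, and the trifluoromethyl member lies lower.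

On paper, the methyl member's reaction forwards and the trifluoromethyl member's backwards add up to an exchange, whose energy is the methyl member's reaction energy less the trifluoromethyl member's.

The step from the gas phase to the conductor-like model of toluene changes the reaction energy of the trifluoromethyl member by +2.7 kcal/mol and that of the methyl member by +2.8 kcal/mol; with its sign, the difference is +11.8 kcal/mol before and +11.9 kcal/mol after the change, 0.1 kcal/mol apart.

From 461 reactions of this class 566 pairs were formed and counted: a reaction energy shifts by 2.5 kcal/mol in the median, a difference by 0.3 kcal/mol (sizes only); eight in ten differences change by 0.5 kcal/mol at most; of 435 pairs with a lower member in the gas phase, that member is still the lower in the conductor-like model of toluene in 422, the other one in none, and the call is too close in 13; that count includes this pair.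

For one more pair from the class, take the difference in the conductor-like model of toluene to be its value in the gas phase: within 0.5 kcal/mol of that value eight times out of ten; of the 435 ranked pairs the ranking survives in 422; the 0.3 kcal/mol of a difference compares with 2.5 kcal/mol for a reaction energy on its own: at least double; the 0.5 kcal/mol reflects how the differences scatter, not how accurate the continuum model is.

Held against that rule, this pair's difference changes by 0.1 kcal/mol, within the rule's 0.5 kcal/mol; the trifluoromethyl member stays the lower member, in the gas phase and in the conductor-like model of toluene.

How often such an estimate holds was counted on some computed cases of the class; for further cases it may hold less often.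

A basis as small as def2-SVP describes oxidised sulfur poorly. On the same geometries the more reliable ωB97M-V/def2-TZVP gives gas-phase reaction energies of -56.1 kcal/mol for the trifluoromethyl member and -45.9 kcal/mol for the methyl member.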